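`O=[C:9]1[O:3][C@H:1]2[CH:7]=[CH:4][C@:11]1(F)[CH:8]=[C:6]2c1cccs1`

Fluorine stands on C11, and the same carbon is bonded to C9, the carbonyl carbon of the ester group. The ester oxygen O3 is bonded to C1, which carries a hydrogen and has C6 as a neighbour, and C6 bears the thiophene ring. The carbon skeleton is a six-membered ring with two double bonds, spanned by the ester group. The step as drawn is `O=[C:9]1[O:3][C@H:1]2[CH:7]=[CH:4][C@:11]1(F)[CH:8]=[C:6]2c1cccs1>>O=[C:9]=[O:3].F[c:11]1[cH:4][cH:7][cH:1][c:6](-c2cccs2)[cH:8]1`. Two bonds break, C11-C9 and C1-O3. The ester group leaves as carbon dioxide, and the six ring carbons remain as a benzene ring with fluorine on C11 and the thiophene ring on C6.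

As drawn, from left to right, this step is a retro-Diels-Alder loss of carbon dioxide from the bicyclic adduct of a 2-pyrone and an alkyne.

From the structures one would expect a real cost for breaking two sigma bonds. The forecaster reasoned that the forming aromatic ring would repay part of that cost at the transition state. The forecaster thought that relief at the pyramidalized bridgehead carbons would lower the barrier further. The thiophene ring should assist mildly through conjugation with the forming ring. For the overall energy the forecaster expected two large gains. One should come from the new aromatic ring. The other should come from carbon dioxide with its two strong carbon-oxygen double bonds. The forecaster reasoned that these gains would outweigh the loss of one carbon-carbon and one carbon-oxygen single bond. The step should therefore run strongly downhill.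

Numbers need a convention: the level is ωB97M-V/def2-TZVP//B3LYP-D3(BJ)/def2-SVP in the gas phase and the energies are given in electronic energy, unless something else is named; a barrier is counted from the reactant at its lowest located minimum. For the climb from the reactant to the saddle point, the calculation gives a barrier in electronic energy above the reactant at its lowest located minimum at ωB97M-V/def2-TZVP//B3LYP-D3(BJ)/def2-SVP in the gas phase that comes to 19.6 kcal/mol. The blind forecast of 24.0 kcal/mol for the barrier in electronic energy above the reactant at its lowest located minimum at ωB97M-V/def2-TZVP//B3LYP-D3(BJ)/def2-SVP in the gas phase lies 4.4 kcal/mol over the calculated value.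

The same saddle point can be quoted in several kinds of energy. The zero-point term comes first, with a barrier in electronic energy with zero-point energy above the reactant at its lowest located minimum at ωB97M-V/def2-TZVP//B3LYP-D3(BJ)/def2-SVP in the gas phase that comes to 17.9 kcal/mol. Enthalpy is the next kind, with a barrier in enthalpy above the reactant at its lowest located minimum at ωB97M-V/def2-TZVP//B3LYP-D3(BJ)/def2-SVP in the gas phase that comes to 18.1 kcal/mol. Free energy then gives a barrier in free energy (harmonic, 1 atm) above the reactant at its lowest located minimum at ωB97M-V/def2-TZVP//B3LYP-D3(BJ)/def2-SVP in the gas phase that comes to 17.7 kcal/mol. The treatment of the low modes is the next setting, with a barrier in free energy (low modes after Grimme, 1 atm) above the reactant at its lowest located minimum at ωB97M-V/def2-TZVP//B3LYP-D3(BJ)/def2-SVP in the gas phase that comes to 17.7 kcal/mol.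

A standard state is the reference pressure or concentration to which the free energy of each species is referred. On the molar standard state the harmonic treatment gives a barrier in free energy (harmonic, 1 M) above the reactant at its lowest located minimum at ωB97M-V/def2-TZVP//B3LYP-D3(BJ)/def2-SVP in the gas phase that comes to 17.7 kcal/mol. The low-mode treatment on that state gives a barrier in free energy (low modes after Grimme, 1 M) above the reactant at its lowest located minimum at ωB97M-V/def2-TZVP//B3LYP-D3(BJ)/def2-SVP in the gas phase that comes to 17.7 kcal/mol.

The step leads on to its products. The path ends with a reaction energy in electronic energy between the minima at the two ends of the path at ωB97M-V/def2-TZVP//B3LYP-D3(BJ)/def2-SVP in the gas phase that comes to -50.2 kcal/mol. The geometry level has a reaction energy in electronic energy between the minima at the two ends of the path at B3LYP-D3(BJ)/def2-SVP in the gas phase that comes to -55.6 kcal/mol. The separated products come with a reaction energy in electronic energy between the separate, relaxed molecules of the two sides at ωB97M-V/def2-TZVP//B3LYP-D3(BJ)/def2-SVP in the gas phase that comes to -46.8 kcal/mol. The blind forecast of -40.0 kcal/mol for the reaction energy in electronic energy between the separate, relaxed molecules of the two sides at ωB97M-V/def2-TZVP//B3LYP-D3(BJ)/def2-SVP in the gas phase lies 6.8 kcal/mol over the calculated value.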